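Start with the drawing, groups on the reacting atoms: `COC(=O)C[N+:3]([BH3-:8])=[C:7](C)C>>COC(=O)C[N:3]([BH2:8])[CH:7](C)C`. N3 carries three things: B8, a double bond to C7, and a methylene that leads on to a methyl ester group. C7 bears two methyl groups, two identical carbon groups, and no hydrogen of its own. B8 bears three hydrogens, H8 among them, and its one other bond goes to N3. So the starting molecule is the adduct of borane with an imine, held together by the bond between boron and nitrogen. As drawn, N3 has a formal plus charge and B8 a formal minus charge. The reacting atoms make a short chain, B8 to N3 to C7, with H8 sitting at the boron end. H8 has to cross from one end of that chain to the other. In this one step B8-H8 breaks, H8-C7 forms, and C7-N3 drops to a single bond. What is new in the product: C7 now bears the former H8, which makes an isopropyl group on N3, and B8 now bears two hydrogens. N3 and B8 are both formally neutral.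

We have computed 57 reactions of this reaction's class ourselves and counted them into a card (the numbers of one class's reactions, counted together); as drawn, each of them is a hydride shift from boron to carbon in the Lewis adduct of a borane and an imine; they all start from the adduct of borane, dimethylborane, or another borane with a hydrogen on boron, and the N-methylimine of cyclobutanone, an imine of formaldehyde, an imine of acetone, or an N-methyl ketimine with two identical carbon groups on the imine carbon, and have their barrier counted from that adduct, not from the free reactants. The setting: electronic energy, ωB97M-V/def2-TZVP//B3LYP-D3(BJ)/def2-SVP, the gas phase; a barrier is measured from the minimum at the reactant end of the path. Eight of ten barriers of the card lie between 20.9 kcal/mol and 28.8 kcal/mol; the median is 25.1 kcal/mol. As an estimate for a member left out, the median of the others has a mean absolute error of 2.6 kcal/mol; for 49% of the members it lies within two kcal/mol. For this reaction the estimate, the median of the other members, is 25.1 kcal/mol. This reaction's calculated barrier is 24.1 kcal/mol. That lies inside the span of the card's middle eight tenths. The estimate is 1.0 kcal/mol too high; this miss is smaller than the card's mean error, 2.6 kcal/mol. At the saddle point, in eight of ten of the card's reactions H8-C7 measures between 1.88 Å and 1.99 Å; the card's estimate is 1.93 Å, the calculated length 1.90 Å; in eight of ten of the card's reactions B8-H8 measures between 1.25 Å and 1.27 Å; the card's estimate is 1.26 Å, the calculated length 1.26 Å.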